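`FC(F)(F)C(F)(F)[c:7]1[cH:12][cH:13][cH:11][c:8]([O:3][CH2:6][CH:1]=[CH2:4])[cH:9]1`

Take nothing on trust and look at what is drawn. The benzene ring of the reactant carries two groups: O3 on C8 and a pentafluoroethyl group on C7, with C9, which bears hydrogen, between them. The other ring neighbour of C8 is C11, and C13 and C12 complete the ring back to C7. From O3 runs an allyl chain: the methylene carbon C6, then C1, then the terminal carbon C4, joined to C1 by a double bond. C11 and C4, the two atoms of the new bond, carry hydrogen and no other group. The step as drawn is `FC(F)(F)C(F)(F)[c:7]1[cH:12][cH:13][cH:11][c:8]([O:3][CH2:6][CH:1]=[CH2:4])[cH:9]1>>FC(F)(F)C(F)(F)[C:7]1=[CH:9][C:8](=[O:3])[C@@H:11]([CH2:4][CH:1]=[CH2:6])[CH:13]=[CH:12]1`. As drawn, from left to right, this step is a Claisen-type [3,3]-sigmatropic rearrangement of an allyl vinyl or allyl aryl ether, sulfide or amine. C11-C4 forms and O3-C6 breaks. C8-O3 rises to a double bond, C6-C1 rises to a double bond, and C1-C4 drops to a single bond.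

What should such a step cost? The forecaster reasoned that the loss of the benzene ring would be the main cost in the barrier. It argued that the fluoroalkyl group should pull electron density out of the ring. It reasoned that C11 would be a slightly poorer nucleophile and O3 less willing to release electron density into the breaking bond. Both effects should raise the barrier. The forecaster reasoned, mistakenly, that the carbon-oxygen bond was weaker than the new carbon-carbon bond, which in the dearomatised product is in fact the weaker of the two. On the forecaster's premise, O3-C6 should change earlier along the path than C11-C4. The transition state should sit near the middle of the path. The path should run as one continuous stage through a single transition state.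

Now to the calculation. The level is B3LYP-D3(BJ)/def2-SVP in the gas phase and the energies are given in electronic energy, unless something else is named; a barrier is counted from the minimum at the reactant end of the path. Bond orders are Wiberg bond orders in the IAO basis and charges are IAO charges. How long are C11-C4 and O3-C6 near the start of the stretch? 4% into the stretch of the path in which the bonds change, the electronic energy at B3LYP-D3(BJ)/def2-SVP in the gas phase stands at 13.7 kcal/mol above the minimum at the reactant end of the path; C11-C4 is 2.61 Å long (bond order 0.05), O3-C6 is 1.51 Å long (0.86). Where does the transition state lie? The transition state lies at 55% of the stretch of the path in which the bonds change. And what do C11-C4 and O3-C6 look like at that saddle point? 55% into the stretch of the path in which the bonds change, the electronic energy at B3LYP-D3(BJ)/def2-SVP in the gas phase stands at 35.2 kcal/mol above the minimum at the reactant end of the path; C11-C4 is 2.20 Å long (bond order 0.37), O3-C6 is 2.16 Å long (0.27). The point at 55% of that stretch is not the path's end: its energy stands 20.3 kcal/mol above the minimum at the product end of the path. The step carries a reaction energy of 14.9 kcal/mol in electronic energy between the minima at the two ends of the path at B3LYP-D3(BJ)/def2-SVP in the gas phase.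

Can a single level be trusted for the height of the barrier? The calculation gives a 41.0 kcal/mol barrier in electronic energy above the minimum at the reactant end of the path at ωB97M-V/def2-TZVP//B3LYP-D3(BJ)/def2-SVP in the gas phase. Beside it stands a 35.2 kcal/mol barrier in electronic energy above the minimum at the reactant end of the path at B3LYP-D3(BJ)/def2-SVP in the gas phase. The blind forecast of 33.0 kcal/mol for the barrier in electronic energy above the minimum at the reactant end of the path at B3LYP-D3(BJ)/def2-SVP in the gas phase came out 2.2 kcal/mol too low.

Do C11-C4 and O3-C6 change together, or one after the other? O3-C6 reaches half of its change at 39% of the stretch of the path in which the bonds change, and C11-C4 reaches half of its change at 62% of that stretch. At the transition state, C11-C4 is less advanced than O3-C6. Concerning the sequence, the blind forecast that O3-C6 would change before C11-C4 along the path holds: along the path C11-C4 lags behind O3-C6. As for the place of the transition state, the blind forecast that the transition state would be central holds: judged by how far the bond changes have come at the transition state, 56% on average (under 40% early, over 60% late), the transition state is central; the per cent of the stretch says where it lies on the way, which is another measure. The blind forecast that the path would run in one stage holds: the path has a single stage.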